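Two bonds define the step `c1ccc(/[N:5]=[CH:4]/[O:1][c:2]2ccccc2)cc1>>c1ccc([N:5]([CH:4]=[O:1])[c:2]2ccccc2)cc1`: C2-N5 forms and C2-O1 breaks. In the reactant, O1 joins the ring carbon C2 to C4, and C4 carries a double bond to N5, which bears a phenyl ring of its own. In the product, O1 has lost that ring, and N5 holds two phenyl rings as well as C4. Between the two sides, the ring attached through C2 has passed from O1 to N5. The drawing also shows the change in the chain that carries it: O1-C4 rises to a double bond, and C4-N5 drops to a single bond. As drawn, from left to right, this step is a Chapman rearrangement.

The saddle point and the minima on both sides were optimised at B3LYP-D3(BJ)/def2-SVP in the gas phase. Every other level here is a single point on those geometries. Two questions are open. How high does the saddle point of this migration lie above the reactant? And how far does that number differ from level to level?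

For the energies in this account, barriers are counted from the reactant at its lowest located minimum; unless something else is named they are given in electronic energy, in the gas phase, at B3LYP-D3(BJ)/def2-SVP. Four other levels stand beside the geometry's own. The opening comparison changes the basis set alone: in electronic energy in the gas phase, the change from B3LYP-D3(BJ)/def2-SVP to B3LYP-D3(BJ)/def2-TZVP//B3LYP-D3(BJ)/def2-SVP lowers the barrier, counted from the reactant at its lowest located minimum, by 1.8 kcal/mol. Next comes a level with another functional and another basis set: in electronic energy in the gas phase, the change from B3LYP-D3(BJ)/def2-SVP to M06-2X/6-311+G(d,p)//B3LYP-D3(BJ)/def2-SVP raises the barrier, counted from the reactant at its lowest located minimum, by 3.3 kcal/mol. The third level again brings another functional, on the basis set of the opening comparison: in electronic energy in the gas phase, the change from B3LYP-D3(BJ)/def2-SVP to ωB97M-V/def2-TZVP//B3LYP-D3(BJ)/def2-SVP moves the barrier, counted from the reactant at its lowest located minimum, by 0.4 kcal/mol, which counts as about the same. The last of the four keeps the basis set of the geometry's level and changes the functional: in electronic energy in the gas phase, the change from B3LYP-D3(BJ)/def2-SVP to ωB97X-D/def2-SVP//B3LYP-D3(BJ)/def2-SVP raises the barrier, counted from the reactant at its lowest located minimum, by 2.4 kcal/mol.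

Those are the shifts; the barriers themselves come next, beginning at the geometry's own level and taking the others in the same sequence. Across the five levels, the barrier in electronic energy above the reactant at its lowest located minimum in the gas phase, always with the saddle point and the minima on both sides as optimised at B3LYP-D3(BJ)/def2-SVP, comes to 44.6 kcal/mol at B3LYP-D3(BJ)/def2-SVP, 42.8 kcal/mol at B3LYP-D3(BJ)/def2-TZVP, 47.9 kcal/mol at M06-2X/6-311+G(d,p), 45.0 kcal/mol at ωB97M-V/def2-TZVP and 47.0 kcal/mol at ωB97X-D/def2-SVP.

One more question concerns the far end of the path: what energy separates the two sides of the step? The geometry's own level yields a reaction energy of -17.7 kcal/mol in electronic energy between the separate, relaxed molecules of the two sides at B3LYP-D3(BJ)/def2-SVP in the gas phase. The change of basis set brings a reaction energy of -17.6 kcal/mol in electronic energy between the separate, relaxed molecules of the two sides at B3LYP-D3(BJ)/def2-TZVP//B3LYP-D3(BJ)/def2-SVP in the gas phase. The next entry is a reaction energy of -17.6 kcal/mol in electronic energy between the separate, relaxed molecules of the two sides at M06-2X/6-311+G(d,p)//B3LYP-D3(BJ)/def2-SVP in the gas phase. The third of the single points gives a reaction energy of -17.8 kcal/mol in electronic energy between the separate, relaxed molecules of the two sides at ωB97M-V/def2-TZVP//B3LYP-D3(BJ)/def2-SVP in the gas phase. The list closes with a reaction energy of -19.2 kcal/mol in electronic energy between the separate, relaxed molecules of the two sides at ωB97X-D/def2-SVP//B3LYP-D3(BJ)/def2-SVP in the gas phase.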